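The bonds to make and change can be read off the drawing: `CCC/[C:4](C)=[S+:8]/[O-:2].COC(=O)[CH:7]=[CH2:6]>>CCC[C@:4]1(C)[S:8][O:2][C@@H:7](C(=O)OC)[CH2:6]1`. C4-C6 forms and O2-C7 forms. C4-S8 drops to a single bond, and C6-C7 drops to a single bond. The product is a five-membered ring of C4, C6, C7, O2 and S8, with the methyl and propyl groups on C4 and the ester group on C7. As drawn, from left to right, this step is a 1,3-dipolar cycloaddition of a sulfine (a thiocarbonyl oxide) to an alkene.

As a synthetic chemist, I read the structures and then want to know what it costs to get there, and which level of theory stands behind that cost. The saddle point and the minima on both sides were optimised at B3LYP-D3(BJ)/def2-SVP in the gas phase. At the saddle point the reacting atoms form a ring of five atoms, and the transition state is exo, with the ester carbonyl group s-cis to the reacting C6-C7 double bond. Every other level here is a single point on those optimised structures. How high is the barrier at the level of the geometry? What do the two other levels give for this saddle point? What do all three say about the reaction energy? And how far does each barrier stand from the first number?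

To fix the terms, unless something else is named, an energy here is an electronic energy at B3LYP-D3(BJ)/def2-SVP in the gas phase, and a barrier is counted from the separated molecules. The calculation at the geometry's own level gives a barrier of 9.5 kcal/mol in electronic energy above the separated molecules at B3LYP-D3(BJ)/def2-SVP in the gas phase. Next comes a barrier of 18.8 kcal/mol in electronic energy above the separated molecules at B3LYP-D3(BJ)/def2-TZVP//B3LYP-D3(BJ)/def2-SVP in the gas phase. The last single point returns a barrier of 21.2 kcal/mol in electronic energy above the separated molecules at M06-2X/def2-TZVP//B3LYP-D3(BJ)/def2-SVP in the gas phase.

Now the product side, in the same order of levels. The geometry's own level returns a reaction energy in electronic energy between the separate, relaxed molecules of the two sides at B3LYP-D3(BJ)/def2-SVP in the gas phase that comes to -34.5 kcal/mol. The next entry is a reaction energy in electronic energy between the separate, relaxed molecules of the two sides at B3LYP-D3(BJ)/def2-TZVP//B3LYP-D3(BJ)/def2-SVP in the gas phase that comes to -16.9 kcal/mol. The last level reports a reaction energy in electronic energy between the separate, relaxed molecules of the two sides at M06-2X/def2-TZVP//B3LYP-D3(BJ)/def2-SVP in the gas phase that comes to -27.6 kcal/mol.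

What remains is the distance of each barrier from the geometry's own level, again in that order. In electronic energy in the gas phase, the change from B3LYP-D3(BJ)/def2-SVP to B3LYP-D3(BJ)/def2-TZVP//B3LYP-D3(BJ)/def2-SVP raises the barrier, counted from the separated molecules, by 9.3 kcal/mol. And for the second single point, in electronic energy in the gas phase, the change from B3LYP-D3(BJ)/def2-SVP to M06-2X/def2-TZVP//B3LYP-D3(BJ)/def2-SVP raises the barrier, counted from the separated molecules, by 11.7 kcal/mol.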